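I start with the drawing: `CC[S@@+:2]([CH2:9][CH3:6])[CH-:7]C(C)(C)C>>[CH2:6]=[CH2:9].CC[S:2][CH2:7]C(C)(C)C`. S2 carries the formal plus charge and holds three carbons. One is a plain ethyl group. One is C9, the head of a second ethyl group, whose far end is C6, and C6 carries H6. The third is C7, which carries the formal minus charge, one hydrogen as drawn in the reactant, and a tert-butyl group. I follow the chain of atoms: C7 to S2, S2 to C9, C9 to C6, C6 to H6. H6 ends on C7. So H6-C7 forms, H6-C6 breaks and C9-S2 breaks. C6-C9 rises to a double bond. On the right both formal charges are gone. As drawn, from left to right, this step is an alpha',beta elimination of a free sulfonium ylide over five centres, the ylide carbon taking the beta hydrogen, giving an alkene and a sulfide.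

That settles the bonds. Now the energy. I take the geometries from B3LYP-D3(BJ)/def2-SVP, with the saddle point and the minima on both sides optimised there, and every other level is a single point on them. How high is the saddle point? How far does that number differ from level to level? And what does the step release overall? What follows is electronic energy at B3LYP-D3(BJ)/def2-SVP in the gas phase wherever nothing else is named, with each barrier counted from the reactant at its lowest located minimum.

I begin with the geometry's own level, where the calculation has a barrier in electronic energy above the reactant at its lowest located minimum at B3LYP-D3(BJ)/def2-SVP in the gas phase that comes to 8.9 kcal/mol. I take the others one functional and one basis set at a time. Next I note a barrier in electronic energy above the reactant at its lowest located minimum at B3LYP/6-31G(d)//B3LYP-D3(BJ)/def2-SVP in the gas phase that comes to 10.7 kcal/mol. The basis set changes, and I write down a barrier in electronic energy above the reactant at its lowest located minimum at B3LYP/def2-SVP//B3LYP-D3(BJ)/def2-SVP in the gas phase that comes to 9.6 kcal/mol. The last level gives me a barrier in electronic energy above the reactant at its lowest located minimum at PBE0-D3(BJ)/def2-SVP//B3LYP-D3(BJ)/def2-SVP in the gas phase that comes to 10.3 kcal/mol.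

Now the two ends of the step, with the alkene and the sulfide apart. I begin again with the geometry's own level, which has a reaction energy in electronic energy between the separate, relaxed molecules of the two sides at B3LYP-D3(BJ)/def2-SVP in the gas phase that comes to -29.6 kcal/mol. Then I note a reaction energy in electronic energy between the separate, relaxed molecules of the two sides at B3LYP/6-31G(d)//B3LYP-D3(BJ)/def2-SVP in the gas phase that comes to -36.4 kcal/mol. Next comes a reaction energy in electronic energy between the separate, relaxed molecules of the two sides at B3LYP/def2-SVP//B3LYP-D3(BJ)/def2-SVP in the gas phase that comes to -35.3 kcal/mol. The last entry is a reaction energy in electronic energy between the separate, relaxed molecules of the two sides at PBE0-D3(BJ)/def2-SVP//B3LYP-D3(BJ)/def2-SVP in the gas phase that comes to -25.0 kcal/mol.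

Back to the saddle point. What separates each level from the geometry's own? I keep the same order. From B3LYP-D3(BJ)/def2-SVP to B3LYP/6-31G(d)//B3LYP-D3(BJ)/def2-SVP the barrier, counted from the reactant at its lowest located minimum, rises by 1.8 kcal/mol; both barriers are in electronic energy in the gas phase. From B3LYP-D3(BJ)/def2-SVP to PBE0-D3(BJ)/def2-SVP//B3LYP-D3(BJ)/def2-SVP the barrier, counted from the reactant at its lowest located minimum, rises by 1.4 kcal/mol; both barriers are in electronic energy in the gas phase. One term remains to isolate, the dispersion term on its own. At B3LYP-D3(BJ)/def2-SVP, in electronic energy, the D3(BJ) dispersion term moves the barrier, counted from the reactant at its lowest located minimum, by 0.7 kcal/mol, which counts as about the same.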